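`CC(C)[BH-:1](C(C)C)[N+:4](C)=[CH2:2]>>CC(C)[B:1](C(C)C)[N:4](C)[CH3:2]`

`C[N+:4]([BH-:1](c1ccco1)c1ccco1)=[CH2:2]>>C[N:4]([B:1](c1ccco1)c1ccco1)[CH3:2]`

The pair shown is made of two reactions of a single class: from left to right as drawn, a hydride shift from boron to carbon in the Lewis adduct of a borane and an imine each time.

The two structures differ at one place: the two groups on B1 are isopropyl groups in the isopropyl member and 2-furyl groups in the 2-furyl member. On the left-hand side of each reaction stands one molecule in which B1 carries a formal negative charge and four substituents: H1, the two groups and N4. N4 carries a formal positive charge, a methyl group and a double bond to the methylene carbon C2. On the right-hand side stands again one molecule, with B1 neutral and three-coordinate and N4 neutral. C2 is now a methyl carbon, and N4 bears two methyl groups. In both reactions H1-C2 forms, B1-H1 breaks, and C2-N4 drops to a single bond. The varied group sits on B1 on each side, directly on an atom whose bonds change. On the left-hand side it shares B1 with H1. On both sides B1 and N4 stand between the group and C2. The isopropyl group is attached to B1 through its central carbon, the 2-furyl group through the ring carbon next to the ring oxygen.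

For both members the reaction energy is taken between the reactant and the product, each at its lowest located minimum, right-hand side less left-hand side; the four numbers rest on the structures optimised at B3LYP-D3(BJ)/def2-SVP; gas phase and electronic energy are common to the four reaction energies; which member has the lower, that is the more negative, reaction energy is said only for differences above 1.0 kcal/mol.

The isopropyl member has a reaction energy of -30.4 kcal/mol at B3LYP-D3(BJ)/def2-SVP, the 2-furyl member one of -32.2 kcal/mol, so that the 2-furyl member lies 1.8 kcal/mol lower.

At ωB97M-V/def2-TZVP the reaction energy of the isopropyl member is -29.8 kcal/mol and that of the 2-furyl member -29.3 kcal/mol; the two differ by 0.5 kcal/mol: too close to call.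

Subtracting the isopropyl member's reaction energy from the 2-furyl member's gives the energy of a formal exchange: the 2-furyl member's reaction forwards, the isopropyl member's backwards.

The shifts from B3LYP-D3(BJ)/def2-SVP to ωB97M-V/def2-TZVP are +0.6 kcal/mol (the isopropyl member) and +2.9 kcal/mol (the 2-furyl member); the difference was -1.8 kcal/mol and becomes +0.5 kcal/mol: a change of 2.3 kcal/mol.

From 80 reactions of this class 115 pairs were formed and counted: the median sizes are 0.3 kcal/mol for the shift of a reaction energy and 0.3 kcal/mol for the change of a difference; in eight pairs out of ten the change stays at 0.6 kcal/mol or less; a lower member can be named at B3LYP-D3(BJ)/def2-SVP in 79 pairs: at ωB97M-V/def2-TZVP the same member is lower in 74, the other in none, and the call is too close in 5; this pair is part of that count.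

Looking ahead to the next pair of this class, take the difference as it stands at B3LYP-D3(BJ)/def2-SVP and use that value at ωB97M-V/def2-TZVP: eight pairs out of ten stay within 0.6 kcal/mol; in 74 of the 79 ranked pairs the lower member stays the same; for a single reaction energy the median shift, 0.3 kcal/mol, is not above the 0.3 kcal/mol by which a difference changes; the counts compare one setting with the other and give no verdict on either level.

Carried over unchanged, this pair's difference would be off by 2.3 kcal/mol, outside the 0.6 kcal/mol allowed; the ranking that can be given at B3LYP-D3(BJ)/def2-SVP, with the 2-furyl member lower, is too close to call at ωB97M-V/def2-TZVP.

How often such an estimate holds was counted on some computed cases of the class; for further cases it may hold less often.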